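`CC(C)/[CH:4]=[S+:2]/[O-:1].Fc1cccc([CH:8]=[CH2:6])c1>>CC(C)[C@H:4]1[S:2][O:1][C@H:8](c2cccc(F)c2)[CH2:6]1`

`CC(C)/[CH:4]=[S+:2]/[O-:1].C1CC([CH:8]=[CH2:6])C1>>CC(C)[C@@H:4]1[S:2][O:1][C@@H:8](C2CCC2)[CH2:6]1`

Taken from left to right as drawn, the one reaction is a 1,3-dipolar cycloaddition of a sulfine (a thiocarbonyl oxide) to an alkene and so is the other.

The single change between the two reactions is the group on C8: a 3-fluorophenyl group in the 3-fluorophenyl member, a cyclobutyl group in the cyclobutyl member. On the left-hand side of each reaction stand two molecules. One is the sulfine, in which C4 carries an isopropyl group and one hydrogen and is double-bonded to S2; S2 has a formal positive charge and is bonded to O1, which has a formal negative charge. The other is an alkene with a double bond between the terminal methylene carbon C6 and C8, which carries one hydrogen and the varied group. On the right-hand side stands one molecule, a saturated five-membered ring that runs from C4 through S2, O1, C8 and C6 back to C4 and has no formal charges. Two bonds are new there: C4-C6 joins the sulfine carbon to the methylene end of the alkene, and O1-C8 joins the oxygen to the substituted alkene carbon. The C4-S2 bond drops to a single bond, and the C6-C8 bond drops to a single bond. The varied group sits directly on C8, an atom whose bonds change, on both sides: on an alkene carbon at the left, on the ring carbon bonded to O1 at the right. The fluorine of the 3-fluorophenyl group stands further off, meta to the benzene ring carbon bonded to C8.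

A reaction energy is, for both members, the difference between the separate, relaxed molecules of the two sides, left-hand side subtracted from right-hand side; only the medium changes; the reaction energies stay electronic and at B3LYP-D3(BJ)/def2-SVP; two reaction energies within 1.0 kcal/mol of each other are too close to call; otherwise the more negative one is named as the lower; the structures of reactants and products were optimised once, in the gas phase, and both media use them. The reaction energies in the gas phase are -43.7 kcal/mol (the 3-fluorophenyl member) and -46.8 kcal/mol (the cyclobutyl member); the two differ by 3.1 kcal/mol, with the cyclobutyl member the lower. The 3-fluorophenyl member's reaction energy in a conductor-like polarizable continuum model of toluene amounts to -41.9 kcal/mol, the cyclobutyl member's to -45.1 kcal/mol: the cyclobutyl member is lower in reaction energy by 3.2 kcal/mol. The cyclobutyl member's reaction energy less the 3-fluorophenyl member's equals the energy of an exchange on paper, in which the cyclobutyl member's reaction runs forwards and the 3-fluorophenyl member's backwards. As the medium changes, the 3-fluorophenyl member's reaction energy shifts by +1.8 kcal/mol, the cyclobutyl member's by +1.7 kcal/mol; that takes the difference from -3.1 kcal/mol to -3.2 kcal/mol: a change of 0.1 kcal/mol. For this class the count runs over 480 pairs, which draw on 376 reactions: 0.3 kcal/mol is the median size of a difference's change, 1.8 kcal/mol that of a reaction energy's shift; in eight pairs out of ten the change is 0.5 kcal/mol or less; a lower member can be named in the gas phase in 374 pairs: in the conductor-like model of toluene the same member is lower in 364, the other in none, and the call is too close in 10; this pair is part of that count. Looking ahead to the next pair of this class, carry the difference in the gas phase over unchanged; eight times out of ten the difference in the conductor-like model of toluene lies within 0.5 kcal/mol of that; in 364 of the 374 ranked pairs the lower member stays the same; the 0.3 kcal/mol of a difference compares with 1.8 kcal/mol for a reaction energy on its own: at least double; the counts compare one setting with the other and give no verdict on the continuum model. This pair's own difference changes by 0.1 kcal/mol between the two settings, within the rule's 0.5 kcal/mol; the cyclobutyl member stays the lower member, in the gas phase and in the conductor-like model of toluene.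

How often such an estimate holds was counted on some computed cases of the class; for further cases it may hold less often.

A basis as small as def2-SVP describes oxidised sulfur poorly. On the same geometries the more reliable ωB97M-V/def2-TZVP gives gas-phase reaction energies of -35.7 kcal/mol for the 3-fluorophenyl member and -37.9 kcal/mol for the cyclobutyl member.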